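Which bonds change in this step, and what sits on the atoms that carry them?

Look first at the drawing, with the reacting atoms labelled: `C[C:2]([CH3:7])=[CH:8][CH-:4][N+:10]#[C:6]c1cccc(C(F)(F)F)c1>>C[C:2](=[CH2:7])/[CH:8]=[CH:4]\[N:10]=[CH:6]\c1cccc(C(F)(F)F)c1`. The step drawn here, read from left to right, is a [1,6] shift of hydrogen from a methyl group, cis to the dipole on the far carbon of the vinyl group, to the nitrile carbon of a C-vinyl nitrile ylide, giving a 2-azatriene.

On the left stands the ylide, `C[C:2]([CH3:7])=[CH:8][CH-:4][N+:10]#[C:6]c1cccc(C(F)(F)F)c1`. C7 is a methyl carbon on C2, and it carries H7 with two further hydrogens. C2 bears a second methyl group as well and is drawn with a double bond to C8. C8 carries one hydrogen and is joined by a single bond to C4. C4 also carries one hydrogen and the formal negative charge, and its other neighbour is N10, which has the formal positive charge. N10 is joined by a triple bond to C6. C6 has no hydrogen on this side; its other substituent is an aryl ring with a trifluoromethyl group meta to C6.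

On the right stands the azatriene, `[CH2:7]=[C:2](C)/[CH:8]=[CH:4]\[N:10]=[CH:6]\c1cccc(C(F)(F)F)c1`, a neutral molecule with no formal charges. One bond is new on this side: H7-C6 forms, and C6 carries the former H7 beside its aryl ring. One bond is gone: H7-C7 breaks, and H7 passes from C7 to C6. C7 is a methylene end here, with C7-C2 rising to a double bond. C8-C4 rises to a double bond, and C2-C8 drops to a single bond. The triple bond between the nitrile carbon and the nitrogen is drawn double on the right. Across C8-C4, the drawing sets C2 and N10 cis; across the carbon-nitrogen double bond, C4 and the aryl ring stand trans.

Both levels are run on one set of geometries, from B3LYP-D3(BJ)/def2-SVP; reaction energies are differences between the reactant and the product, each at its lowest located minimum; all energies are electronic energies in the gas phase. The reaction energy of this step is -25.0 kcal/mol at B3LYP-D3(BJ)/def2-SVP, -27.5 kcal/mol at ωB97M-V/def2-TZVP: the reaction energy shifts by -2.5 kcal/mol. In this class, with 166 steps counted, the same change of level shifts the reaction energy by -4.0 kcal/mol in the median, by -5.5 kcal/mol to -2.6 kcal/mol in eight of ten; this step, one of those counted, lies over that span. As to a further step of the class, the class's rule gives that step's reaction energy at ωB97M-V/def2-TZVP as the one at B3LYP-D3(BJ)/def2-SVP less 4.0 kcal/mol, with a margin of 1.5 kcal/mol, as far as that span reaches from the median; such a margin covers the move from one level to the other and says nothing of the error left at the second. On this step: -25.0 kcal/mol less 4.0 kcal/mol gives -29.0 kcal/mol; the calculation at ωB97M-V/def2-TZVP has -27.5 kcal/mol; the difference, 1.5 kcal/mol, is inside the margin; the rule aside, 2.5 kcal/mol separates the value at B3LYP-D3(BJ)/def2-SVP from the value at ωB97M-V/def2-TZVP; a step beyond the span's end nearer the median can still lie inside the margin, which is the span's longer side.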